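The forecaster could see the drawn structures, the list of bonds that change, the level and the medium. It could see no energy, no length and no bond order from the calculation.

A chemist looking at the starting material, `N#CC[C@@H:7]1[CH:9]=[CH:4][CH2:8][O:5][C:3]1=O`, sees a six-membered cyclic ester with one double bond in the ring and a cyanomethyl group on the ring. C7 carries that cyanomethyl group and is joined to the carbonyl carbon C3. C3 is joined to the ring oxygen O5, and O5 is joined to the methylene carbon C8. Breaking C7-C3 and C8-O5 frees carbon dioxide, `O=[C:3]=[O:5]`, and leaves the diene `[CH2:8]=[CH:4]/[CH:9]=[CH:7]/CC#N`, which runs from C7 through C9 and C4 to C8. C7-C9, C4-C8 and O5-C3 each rise to a double bond. C9-C4 drops to a single bond.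

The forecaster reasoned that the ring would come apart in one concerted fragmentation. It reasoned that breaking two sigma bonds at once would be costly, and that the forming pi bonds would pay back only part of that cost at the saddle point. It expected a barrier above that of a retro Diels-Alder reaction releasing a good alkene, since carbon dioxide should be a poor partner. The forecaster thought the cyanomethyl group on C7 would trim the barrier slightly. It expected C7-C3 to be the more stretched of the two breaking bonds, since losing that bond should give the stabilised fragment bearing the cyanomethyl group. C8-O5 was expected to trail somewhat behind. The forecaster judged that both bonds would be stretched past their normal lengths but short of separation. It expected the transition state to sit roughly midway along the path.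

Now the calculation, beginning with the carbon-carbon bond. The optimised structures take it from a C7-C3 distance of 1.53 Å at the reactant end of the path to a C7-C3 distance of 1.82 Å at the transition state. The forecast of 2.25 Å for C7-C3 came out 0.43 Å too long.

The carbon-oxygen bond comes next, with a C8-O5 distance of 1.43 Å at the reactant end of the path and a C8-O5 distance of 2.16 Å at the transition state. The forecast of 2.05 Å for C8-O5 came out 0.11 Å too short, which counts as a hit. But the guess that C7-C3 would be the more stretched of the two bonds does not hold: C8-O5 is stretched further.

From here on, by bond order is meant the Wiberg bond order in the IAO basis, by charge the IAO charge, at B3LYP-D3(BJ)/def2-SVP. The saddle point has C7-C3 with a bond order of 0.57 at the transition state and C8-O5 with a bond order of 0.29. The bonds of the new diene and of carbon dioxide appear as C7-C9 with a bond order of 1.30, C4-C8 with a bond order of 1.49 and O5-C3 with a bond order of 1.54. The old ring double bond stands as C9-C4 with a bond order of 1.43.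

The two ends of the carbon-oxygen bond can be followed by charge as well. The ring oxygen starts with a charge of -0.32 e on O5 at the reactant end of the path and stands at a charge of -0.41 e on O5 at the transition state. The methylene carbon starts with a charge of -0.05 e on C8 at the reactant end of the path and stands at a charge of -0.09 e on C8 at the transition state.

Where on the path does the saddle point sit? C7-C3 has covered 40% of the way to its product bond order, and C8-O5 has covered 69% of the way to its product bond order. The two breaking bonds have made 54% of their change in bond order on average. The blind forecast that the transition state would be central holds: the transition state is central.

What remains is the energy of the step. Energies are given in electronic energy with zero-point energy at M06-2X/def2-TZVP//B3LYP-D3(BJ)/def2-SVP in the gas phase, unless something else is named, and a barrier is counted from the minimum at the reactant end of the path. Between the two ends, the computed result is a reaction energy of -2.5 kcal/mol in electronic energy with zero-point energy between the minima at the two ends of the path at M06-2X/def2-TZVP//B3LYP-D3(BJ)/def2-SVP in the gas phase. The climb to the saddle point comes out as a 42.9 kcal/mol barrier in electronic energy with zero-point energy above the minimum at the reactant end of the path at M06-2X/def2-TZVP//B3LYP-D3(BJ)/def2-SVP in the gas phase. The blind forecast of 38.0 kcal/mol for the barrier in electronic energy with zero-point energy above the minimum at the reactant end of the path at M06-2X/def2-TZVP//B3LYP-D3(BJ)/def2-SVP in the gas phase came out 4.9 kcal/mol too low.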